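Notes to self on this one, starting at the reactant end, with the two molecules on the left of the arrow. The reaction as drawn: `O[CH3:6].N/[CH:1]=[N:3]/O>>N[CH:1]([NH:3]O)[CH2:6]O`. In `O[CH3:6]`, C6 carries the hydroxyl group, H6 and two other hydrogens. In `N/[CH:1]=[N:3]/O`, C1 carries an amino group and a hydrogen and is double-bonded to N3, and N3 carries a hydroxyl group. On the right stands one molecule, `N[CH:1]([NH:3]O)[CH2:6]O`, in which C1 is joined to C6 and N3 holds the former H6.

Reading the two sides against each other, C6-H6 breaks, C6-C1 forms and H6-N3 forms, and C1-N3 drops to a single bond. That makes two bonds that form and one that breaks. C1 goes from three neighbours to four, N3 from two neighbours to three, and C6 keeps four, with C1 in the place of H6. The hydroxyl groups on C6 and N3 and the amino group on C1 stay where they are on both sides. At the transition state the reacting atoms form a ring of four atoms: C6, H6, N3 and C1.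

Conventions for everything below: the level is B3LYP-D3(BJ)/def2-SVP in the gas phase and the energies are given in electronic energy, unless something else is named; a barrier is counted from the complex of the two partners. For the bonds, the bond orders are of Wiberg's kind, in the IAO basis and the charges are IAO charges.

Look at C6-H6 and at the two new bonds, C6-C1 and H6-N3: at 28% of the stretch of the path in which the bonds change the electronic energy at B3LYP-D3(BJ)/def2-SVP in the gas phase is 88.4 kcal/mol above the complex of the two partners, with C6-C1 at 2.22 Å (bond order 0.13), H6-N3 at 1.42 Å (0.18), C6-H6 at 1.42 Å (0.46). The atom to keep an eye on from here is H6.

Where does the transition state lie on the stretch in which the bonds change? The transition state comes at 36% of the stretch of the path in which the bonds change. And how far have the bond changes come at that point? Judged by how far the bond changes have come at the transition state, 49% on average (under 40% early, over 60% late), the transition state is central; the per cent of the stretch says where it lies on the way, which is another measure. Along the path the bonds change in one stage.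

How high does the transition state stand? In the calculation the climb comes out as a 94.4 kcal/mol barrier in electronic energy above the complex of the two partners at B3LYP-D3(BJ)/def2-SVP in the gas phase. Beside it stands a 94.1 kcal/mol barrier in electronic energy above the complex of the two partners at ωB97M-V/def2-TZVP//B3LYP-D3(BJ)/def2-SVP in the gas phase.

C6 and C1 are the atoms to watch now. Look again at C6-C1, H6-N3 and C6-H6: at 98% of the stretch of the path in which the bonds change the electronic energy at B3LYP-D3(BJ)/def2-SVP in the gas phase is 37.0 kcal/mol above the complex of the two partners, with C6-C1 at 1.96 Å (bond order 0.81), H6-N3 at 1.02 Å (0.91), C6-H6 at 2.40 Å (0.00). The point at 98% of that stretch is not the path's end: its energy stands 36.5 kcal/mol above the minimum at the product end of the path. The calculation gives a reaction energy of 0.5 kcal/mol in electronic energy between the minima at the two ends of the path at B3LYP-D3(BJ)/def2-SVP in the gas phase. For steps much like this one the more reliable ωB97M-V/def2-TZVP puts the reaction energy about 3 kcal/mol lower than B3LYP-D3(BJ)/def2-SVP does, which would make it about -2 kcal/mol for this step. In electronic energy the step is therefore downhill, not uphill.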